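Take the reaction as drawn, and look at what sits on its reacting atoms: `C[C:7](=O)[O:3]/[C:4](C)=[N:2]/C1CCC1>>C[C:7](=O)[N:2](C1CCC1)[C:4](C)=[O:3]`. The step drawn here, read from left to right, is a Mumm rearrangement.

Start on the left, with the one molecule you are given, `C[C:7](=O)[O:3]/[C:4](C)=[N:2]/C1CCC1`. What sits at C7? This carbon carries a methyl group and a doubly bonded oxygen, so it belongs to an acetyl group, and its remaining bond runs to O3. And O3? It has two single bonds, one to C7 and one to C4, and it links the acetyl group to the rest of the molecule. C4 carries a methyl group of its own and a double bond to N2. The remaining neighbour of N2 is a cyclobutyl group, a saturated four-membered ring of carbon atoms, and none of the bonds in that ring changes in this step. Neither side of the reaction carries a formal charge, and no atom is added or lost, so the two structures are isomers.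

Which bonds change, then? You can read them off by comparing the labels on the two sides. One bond forms, N2-C7, and one bond breaks, O3-C7. C4-O3 rises to a double bond, and C4-N2 drops to a single bond. So the acetyl group on O3 ends up on N2.

What is new on the right, in `C[C:7](=O)[N:2]([C:4](C)=[O:3])C1CCC1`? N2 now bears three carbon substituents, and two of them are acetyl groups, so the product is an imide. O3 is now the doubly bonded oxygen of C4.

Counted from the reactant at its lowest located minimum: electronic energies, gas phase, geometries from B3LYP-D3(BJ)/def2-SVP throughout. This step's barrier is 17.7 kcal/mol at B3LYP-D3(BJ)/def2-SVP and 17.6 kcal/mol at B3LYP-D3(BJ)/def2-TZVP: it moves by -0.1 kcal/mol. For that change the class's median is -0.1 kcal/mol over 110 steps computed alike; eight of ten lie between -0.6 kcal/mol and +0.5 kcal/mol; this step lies inside that span. The class's median move, -0.1 kcal/mol, is small: what counts on a next step of this class computed alike is the allowance: the barrier at B3LYP-D3(BJ)/def2-SVP with the median added came within 0.6 kcal/mol of the barrier at B3LYP-D3(BJ)/def2-TZVP in eight of ten or more of these steps. For this step too the sum came within the allowance: 17.6 kcal/mol, 0.0 kcal/mol from its barrier at B3LYP-D3(BJ)/def2-TZVP; without the median added the miss is 0.1 kcal/mol; this step is itself among the 110 steps counted.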